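What sits on or next to the reacting atoms of `C=CC[N+:4](=[CH2:6])[O-:5].CO[C:7]#[CH:3]>>C=CC[N:4]1[CH2:6][CH:3]=[C:7](OC)[O:5]1`? The step drawn here, read from left to right, is a 1,3-dipolar cycloaddition of a nitrone to an alkyne.

In the nitrone `C=CC[N+:4](=[CH2:6])[O-:5]`, N4 carries an allyl group, a three-carbon chain that ends in a carbon-carbon double bond. N4 is also bonded to O5 and double-bonded to C6. C6 is a methylene end, with two hydrogens and no other substituent. O5 carries no further group. As drawn, N4 has a formal positive charge and O5 a formal negative charge.

In the alkyne `CO[C:7]#[CH:3]`, C3 and C7 are joined by a triple bond. C7 carries a methoxy group through its oxygen. C3 is the terminal carbon and carries one hydrogen.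

Which atoms become joined? Two bonds form. C6-C3 joins the methylene end of the nitrone to the hydrogen-bearing carbon of the alkyne. O5-C7 joins the nitrone oxygen to the methoxy-bearing carbon. At the transition state the reacting atoms C6, C3, C7, O5 and N4 form a ring of five atoms.

What becomes of the bonds already present? C6-N4 drops to a single bond. C3-C7 drops from a triple to a double bond. N4-O5 is drawn as a single bond on both sides of the arrow. The double bond of the allyl group and the methoxy group appear unchanged.

What is new in the product `C=CC[N:4]1[CH2:6][CH:3]=[C:7](OC)[O:5]1`? It has a five-membered ring of N4, C6, C3, C7 and O5, whose one double bond is C3-C7. C3 keeps its hydrogen, C7 its methoxy group and N4 its allyl group, and the formal charges are gone.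

Counted from the separated molecules: electronic energies, gas phase, geometries from B3LYP-D3(BJ)/def2-SVP throughout. Between M06-2X/def2-TZVP and ωB97M-V/def2-TZVP this step's barrier moves by -0.9 kcal/mol: from 11.0 kcal/mol to 10.1 kcal/mol. Of its class 194 steps are computed alike: for them that move has a median of -1.2 kcal/mol, and eight of ten lie between -1.9 kcal/mol and -0.8 kcal/mol: this step lies inside that span. The barrier at M06-2X/def2-TZVP with the class's median added came within 0.7 kcal/mol of the barrier at ωB97M-V/def2-TZVP in eight of ten or more of these steps: allow for as much on a next step of the class. Tried on this step: 9.8 kcal/mol expected, 10.1 kcal/mol found at ωB97M-V/def2-TZVP: off by 0.3 kcal/mol, inside the allowance.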